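`F[C:4]([CH:9]=[CH2:1])=[CH2:3].CO/[CH:2]=[CH:5]/[N+](=O)[O-]`

The bonds of this reaction change in a ring of six atoms: C1, C9, C4, C3, C5 and C2, taken in order around the ring. The transition state is endo. Four of these atoms come from the diene `F[C:4]([CH:9]=[CH2:1])=[CH2:3]`, and two come from the alkene `CO/[CH:2]=[CH:5]/[N+](=O)[O-]`. The diene is an open chain of four carbons, with the methylene carbons C1 and C3 at its two ends and C9 and C4 as its inner carbons. C9 bears a hydrogen and C4 bears the fluorine, which places the fluorine next to the methylene end C3. Each carbon of the alkene bears one hydrogen and one group: C2 carries the methoxy group through its oxygen, and C5 carries the nitro group through its nitrogen. The double bond between them is drawn trans, with the methoxy and nitro groups on opposite sides.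

Two new bonds join the molecules. C1-C2 forms between the methylene end beside C9 and the methoxy-bearing carbon, and C3-C5 forms between the methylene end beside C4 and the nitro-bearing carbon. C1-C9, C4-C3 and C2-C5 each drop to a single bond, and C9-C4 rises to a double bond. No bond breaks.

The product is the cyclohexene `CO[C@H:2]1[CH2:1][CH:9]=[C:4](F)[CH2:3][C@@H:5]1[N+](=O)[O-]`, whose ring consists of six carbons. The fluorine stays on C4, now a carbon of the ring double bond, and C9 keeps its hydrogen as the other carbon of that double bond. C1 and C3 are the ring methylene carbons. The methoxy group stays on C2 and the nitro group on C5, so these two groups stand on neighbouring ring carbons, each of which is a stereocentre as drawn. C3 links the fluorine-bearing C4 to the nitro-bearing C5, and C1 links C9 to the methoxy-bearing C2.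

As drawn, this reaction is a Diels-Alder reaction; a card of that class is counted over 49 such reactions that we have computed ourselves, each with a path that joins its two ends; all of them are computed here along the path that puts the dienophile's carbonyl, cyano or nitro group endo (under the diene, towards its two inner carbons) and places the carbon that bears it 1,3 to the diene's substituted carbon on the new ring, and pair a 2-substituted open-chain diene with an (E)-1,2-disubstituted alkene. The level is ωB97M-V/def2-TZVP//B3LYP-D3(BJ)/def2-SVP in the gas phase, the energies are electronic, and a barrier counts from the separated molecules. Eight of ten barriers of the card lie between 15.5 kcal/mol and 25.4 kcal/mol; the median is 19.3 kcal/mol. With each member left out in turn, the median of the others misses its barrier by 3.1 kcal/mol on the mean and comes within two kcal/mol for 37% of them. For this reaction the estimate, the median of the other members, is 19.3 kcal/mol. Computed for this reaction itself, the barrier is 25.7 kcal/mol. Against the card's middle eight tenths this barrier lies over the span's upper end. The estimate came out 6.4 kcal/mol too low, a miss larger than the card's mean error of 3.1 kcal/mol. At the saddle point, C1-C2 measures 2.07 Å to 2.22 Å in eight of ten of the card's reactions, 2.15 Å by the card's estimate and 2.12 Å in the calculation; C3-C5 measures 2.24 Å to 2.47 Å in eight of ten of the card's reactions, 2.33 Å by the card's estimate and 2.26 Å in the calculation. As judged by how far its bonds have changed, the saddle point is early.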